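Which bonds change in each of the two reactions below, and what does the calculation give for them side by side?

The first reaction is `CC(C(N)N)[C:3](C)=[O:4].[H][H]>>CC(C(N)N)[CH:3](C)[OH:4]`. The second reaction is `C[CH:10](C)[CH:6]=O.N[CH:7]=[O:5]>>C[CH:10](C)[CH:7](N)[O:5][CH:6]=O`.

The first reaction takes in a ketone and molecular hydrogen. The ketone is a chain of four carbons with a carbonyl group at C3. On one side C3 bears a methyl group. On the other side it bears a branched carbon, which carries a methyl group of its own and a neighbouring carbon with two amino groups. C3 is double-bonded to O4. Molecular hydrogen brings Ha and Hb, joined to each other and to nothing else. The reacting atoms are these four: C3, O4, Ha and Hb. The amino groups, the methyl groups and the carbon skeleton carry no label and keep all their bonds as drawn.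

Two bonds form and one breaks. C3-Ha forms, O4-Hb forms, and Hb-Ha breaks. C3-O4 drops to a single bond. Each hydrogen atom ends on a different heavy atom: Ha on carbon and Hb on oxygen. The product is an alcohol, with a hydroxyl group where the carbonyl group stood. C3 now has four single bonds: to its methyl group, to the branched carbon, to Ha and to O4. At the transition state the reacting atoms form a ring of four atoms.

Each barrier is counted from the separated molecules; all stand at ωB97M-V/def2-TZVP on geometries from B3LYP-D3(BJ)/def2-SVP in the gas phase. Temperature 298.15 K; zero-point and thermal terms from a frequency calculation at B3LYP-D3(BJ)/def2-SVP. For the first reaction, in kcal/mol: 71.8 in electronic energy, 74.4 with zero-point energy, 72.4 as an enthalpy, 81.8 as a free energy (harmonic, 1 atm), 79.8 as a free energy (low modes after Grimme, 1 M).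

The second reaction takes in an aldehyde and formamide. The carbonyl carbon of the aldehyde is C6, and it bears C10, a carbon with two methyl groups. Formamide has its carbonyl carbon at C7, with an amino group on that carbon and O5 as its oxygen. The reacting atoms are C10, C6, C7 and O5. The oxygen on C6 carries no label and stays double-bonded to C6 throughout the drawing.

Here too two bonds form and one breaks. C10-C7 forms, C6-O5 forms, and C10-C6 breaks. C7-O5 drops to a single bond. The carbon with the two methyl groups has moved from C6 to C7, and O5 now joins C6 to C7. Every hydrogen atom drawn on C10, C6 and C7 stays on its carbon. C7 ends with four single bonds: to nitrogen, to its hydrogen, to C10 and to O5. C6 ends with its carbonyl oxygen, its hydrogen and O5. The product is a formate ester. The ester link through O5 is the new feature of the product. At the transition state the reacting atoms form a ring of four atoms, made up of C10, C7, O5 and C6.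

The barrier of the second reaction, kind by kind, in kcal/mol: 68.3 (electronic energy), 69.2 (with zero-point energy), 68.3 (enthalpy), 81.9 (free energy, harmonic, 1 atm), 80.1 (free energy, low modes after Grimme, 1 M). From 1 atm to 1 M both free-energy barriers fall by 1.9 kcal/mol at 298.15 K (RT ln 24.46): in each reaction two molecules become one saddle point. Apart from the standard state, the last step moves the first reaction's barrier by -0.1 and the second's by +0.1 kcal/mol: the low modes' treatment after Grimme.

Both drawings turn a carbon-oxygen double bond into a single bond, and both bring four reacting atoms into a ring. What moves is another matter. The first reaction adds hydrogen atoms across a carbonyl group, and its carbonyl carbon keeps both of its bonds to carbon. The second reaction moves a carbon group from one carbonyl carbon to the other and links those two carbons through oxygen. Nitrogen stands in both drawings: as two amino groups on a carbon outside the reacting atoms in the ketone, and as an amino group on a reacting atom in formamide. The products are an alcohol and an ester.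

Set side by side, one or more of the bonds that form or break in the first reaction end at a hydrogen atom, in the second reaction none does; both start from two molecules and end as one; the two are paired because their electronic barriers lie within 5.0 kcal/mol, their heavy atoms within three, they share no molecule and are not of one class. In electronic energy the first reaction's barrier is the higher by 3.5 kcal/mol; in free energy (low modes after Grimme, 1 M) the two lie within 1.0 kcal/mol of each other: the gap has closed to within that mark. Step by step, the first reaction's barrier less the second's changes by +1.7 with zero-point energy, by -1.1 on the way to enthalpy, by -4.2 on the way to free energy and by -0.2 kcal/mol in the last step: together -3.8 kcal/mol, from +3.5 kcal/mol in electronic energy to -0.3 kcal/mol in free energy (low modes after Grimme, 1 M); a plus raises the first reaction's barrier against the second's. Of the four steps the step to free energy moves the gap most; among pairs of this kind (a hydrogen at the changing bonds in one reaction alone; both from two molecules to one) chosen as this one is, computed alike, in which one step leads at all, it is that step in 42 of every 100; the parts of the step to free energy and of zero-point energy have opposite signs. Going from enthalpy to free energy (harmonic, 1 atm) moves the second reaction's barrier by +13.6 and the first reaction's by +9.4 kcal/mol: the second reaction's step is the higher by 4.2 kcal/mol. Of the first reaction's step of +9.4 kcal/mol from enthalpy to free energy (harmonic, 1 atm), translation gives +8.4, rotation +1.0, the vibrations 0.0 kcal/mol. The second reaction's step from enthalpy to free energy (harmonic, 1 atm), +13.6 kcal/mol, by its parts: +10.7 from translation, +5.5 from rotation, -2.6 kcal/mol from vibrations. The gap between the two steps comes from the motion of whole molecules (translation and rotation), 6.8 kcal/mol; 2.6 kcal/mol of it is taken back by the vibrations; the larger of the two differences comes from the motion of whole molecules in 82 of 100 pairs of this kind in which this step leads. In 67 of 100 pairs of this kind the zero-point step is the lower where a hydrogen is among the atoms whose bonds form or break; in this pair it is the other way round; here every pair of the kind is counted, whichever step leads, and only the two zero-point steps are compared.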